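B: How much of the new bond exists at the transition state of this step, and how high is the barrier?

A: Here is the step as drawn: `o1ccc2c(c([C:5](=O)/[CH:2]=[CH:9]/c3ccccc3)ccc12)OC.C(C(OC)=O)[S-:6]>>c1(OC)c2c(occ2)ccc1/[C:5](=[CH:2]/[C@@H:9]([S:6]CC(=O)OC)c1ccccc1)[O-]`. Read left to right, the step is a conjugate addition of a thiolate to an unsaturated carbonyl compound.

B: Which bond forms, and what surrounds it?

A: Sulfur S6 of the thioglycolate thiolate bonds to C9, and C9-S6 forms. C9 carries the phenyl ring and one hydrogen. Its neighbour C2 carries one hydrogen and joins C5, the carbonyl carbon. C5 is attached to the benzofuran ring, on the ring carbon beside the one with the methoxy group.

B: What else has to change in that chain?

A: In the reactant C2 and C9 are joined by a double bond. In the product C2-C9 becomes a single bond, C5-C2 turns into a double bond, and the oxygen on C5 ends singly bonded and bears the negative charge.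

B: What does the transition state look like around S6, and how does that compare with the product?

A: For the bonds, GFN2-xTB supplied charges and Wiberg bond orders. The computation shows a C9-S6 length of 2.54 Å at the transition state, with a bond order of 0.29 for C9-S6. The other picture has C9-S6 of length 1.90 Å at the product end.

B: And how far have the two chain bonds changed in that same picture?

A: The optimised saddle point has a bond order of 1.52 for C2-C9 at the saddle and a bond order of 1.21 for C5-C2.

B: Which partner gives electrons?

A: Here the thioglycolate thiolate has given up electron density at the transition state, and the substrate has taken up electron density at the transition state.

B: Now the energies. How high is the climb, and where does the step finish?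

A: For these, the scale is gas-phase electronic energy, from the partners' complex. Both energies and geometries were produced by OrbMol v2, which is a neural network potential. The potential imitates ωB97M-V/def2-TZVPD. A small network trained on like steps at the potential's target DFT level corrected both geometries and energies. The computation returns an activation barrier of 2.7 kcal/mol. For the whole step it has a -3.9 kcal/mol reaction energy, between the path's two minima. The start is one located arrangement of the partners, in one conformer, which need not be the lowest. In one direction, forward or back, the barrier is near the method's error. The saddle point lies below the separated partners.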